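Look at the reacting atoms in `C/[C:4](N)=[N:9]/[CH:8](C)[OH:1]>>C[C:4](N)(/[N:9]=[CH:8]\C)[OH:1]` and read off what each one carries as drawn: C4 bears a methyl group and an amino group and is double-bonded to N9, while C8 bears a methyl group, one hydrogen and the hydroxyl oxygen O1 and is single-bonded to N9. Sorted by what happens to the bonds, this step stands with steps that start from one molecule, from a public data set, recomputed at one level, in which likewise a carbon-oxygen bond forms, a carbon-oxygen bond breaks, a carbon-nitrogen single bond becomes a double bond and a carbon-nitrogen double bond becomes a single bond. Of a structure only the changing bonds, and which of them have an atom in common, decide on membership; 9 non-hydrogen atoms is the largest member's size. What are you looking at in the reactant? It is an amidine, and its nitrogen N9 links C4 to C8, the carbon that holds the hydroxyl group. Which atom takes that hydroxyl oxygen? C4, the other carbon on N9. You can read the change straight from the two drawings: C8-O1 breaks and the new bond C4-O1 forms. And what becomes of the bonds to N9? C4-N9 drops to a single bond and C8-N9 rises to a double bond, in the same step. At the saddle point, the reacting atoms C4, N9, C8 and O1 form a ring of four atoms. The product is an imine: C8 now bears its methyl group and hydrogen beside the double bond to N9, and C4 bears methyl, amino and hydroxyl groups along with N9. Both barriers count from the minimum at the reactant end of the path, at B3LYP-D3(BJ)/def2-SVP in the gas phase, with geometries and harmonic frequencies of that level; in this class one molecule passes through the saddle point. To the electronic barrier is added the change in zero-point energy, the energy that a molecule's vibrations keep even at absolute zero. In electronic energy the barrier is 67.4 kcal/mol, with zero-point energy 64.8 kcal/mol: this step's correction comes to -2.6 kcal/mol. 66 steps counted for the class: a median correction of -2.2 kcal/mol, four in five between -2.8 kcal/mol and -1.3 kcal/mol; this step's correction lies inside that range. A margin of 0.9 kcal/mol around the electronic barrier less 2.2 kcal/mol took in at least four in five of these steps: keep it for a further step. Applied here the rule yields 65.2 kcal/mol, the calculation 64.8 kcal/mol; that leaves 0.4 kcal/mol, which is inside the margin.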